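Let us put the two molecules on the board and read what sits where. On the left stands `[OH:3][CH2:8]C(F)F`. Its C8 carries the hydroxyl oxygen O3, with H3 on that oxygen, and H8 is one of the two hydrogens on C8 itself. The neighbour of C8 is the difluoromethyl group, whose two fluorines sit one carbon away from the reacting atoms. On the right stands `C[CH:9]=[O:1]`. Its C9 is double-bonded to O1, carries one hydrogen, and has a methyl group as its neighbour. Nothing else is on the board: no metal, no acid, no base, only these two molecules. With the reacting atoms labelled, the step as drawn is `FC(F)[CH2:8][OH:3].C[CH:9]=[O:1]>>FC(F)[CH:8]=[O:3].C[CH2:9][OH:1]`.

As drawn, from left to right, this step is an uncatalysed transfer of two hydrogens from an alcohol to a carbonyl group.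

Let us read the labels across the arrow. H8 moves from C8 to C9, and H3 moves from O3 to O1. H8-C9 and H3-O1 are the new bonds, while H8-C8 and O3-H3 break. C8-O3 rises to a double bond, and C9-O1 drops to a single bond.

Before any number goes up, we set down what a blind forecaster reasoned from these structures. The forecaster reasoned that only the hydroxyl proton could activate the carbonyl group. The forecaster expected the barrier to be set mainly by the cost of moving a hydride between two carbons in a neutral geometry. The forecaster thought that the difluoromethyl group on C8 would hinder the hydride half and ease the proton half. The forecaster expected the methyl group on C9 to make that carbon a slightly poorer hydride acceptor. From this the forecaster guessed a definite value for the barrier. The forecaster reasoned that the step would run a little uphill, since a carbonyl group next to the fluorinated carbon should be destabilised. The forecaster concluded that the transition state would be late. The forecaster pictured the loss of H8 from C8 and its arrival on C9 as two faces of one motion, and expected H8-C8 and H8-C9 to change together. The forecaster also expected a single transition state with no intermediate shoulder, so that the path would run in one stage.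

Now we walk the path from the reactant end, and the numbers need their ground rules. For everything below, barriers are counted from the complex of the two partners; unless something else is named they are given in electronic energy, in the gas phase, at B3LYP-D3(BJ)/def2-SVP. In the same way, charges are IAO charges and bond orders are Wiberg bond orders in the IAO basis.

The two moving hydrogens are what we watch on the way: H8 between C8 and C9, and H3 between O3 and O1. We take each hydrogen with its two bonds, the one it leaves and the one it reaches. Our first stop lies near the start of the stretch in which these bonds change. In the calculation, 6% into the stretch of the path in which the bonds change, the electronic energy at B3LYP-D3(BJ)/def2-SVP in the gas phase stands at 15.3 kcal/mol above the complex of the two partners; H8-C9 is 1.81 Å long (bond order 0.07), H3-O1 is 1.56 Å long (0.13), H8-C8 is 1.11 Å long (0.86), O3-H3 is 0.98 Å long (0.73).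

Next we go to the top of the profile. Where does the transition state lie? The transition state lies at 40% of the stretch of the path in which the bonds change. The blind forecast that the transition state would be late does not hold: judged by how far the bond changes have come, the transition state is central. How do the two bonds at each hydrogen stand against each other at that point? Taking the hydrogens in turn, at the transition state, H8-C8 and H8-C9 are about equally far along, and H3-O1 and O3-H3 are about equally far along at the transition state.

And how high is this saddle point? The calculation finds a barrier of 34.8 kcal/mol in electronic energy above the complex of the two partners at B3LYP-D3(BJ)/def2-SVP in the gas phase. Beside it stands a barrier of 40.5 kcal/mol in electronic energy above the complex of the two partners at ωB97M-V/def2-TZVP//B3LYP-D3(BJ)/def2-SVP in the gas phase. On the height of the climb, the blind forecast of 35.0 kcal/mol for the barrier in electronic energy above the complex of the two partners at B3LYP-D3(BJ)/def2-SVP in the gas phase lies 0.2 kcal/mol over the calculated value and counts as a hit.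

We walk on past the saddle point and stop once more, reading the same four bonds in the same way. Here, 51% into the stretch of the path in which the bonds change, the electronic energy at B3LYP-D3(BJ)/def2-SVP in the gas phase stands at 30.7 kcal/mol above the complex of the two partners; H8-C9 is 1.19 Å long (bond order 0.69), H3-O1 is 1.01 Å long (0.67), H8-C8 is 1.52 Å long (0.24), O3-H3 is 1.42 Å long (0.20). At 51% of that stretch the path is not yet at its end: the energy there lies 16.4 kcal/mol above the minimum at the product end of the path. The calculation gives a reaction energy of 14.3 kcal/mol in electronic energy between the minima at the two ends of the path at B3LYP-D3(BJ)/def2-SVP in the gas phase.

How do the bonds run against each other along the whole stretch? Along the path H3-O1 and H8-C9 change together. For the forming bonds, H3-O1 reaches half of its change at 38% of the stretch of the path in which the bonds change, and H8-C9 reaches half of its change at 41% of that stretch. For the breaking bonds, O3-H3 reaches half of its change at 38% of that stretch, and H8-C8 reaches half of its change at 41% of that stretch. As for the sequence, the blind forecast that the two bonds would change together along the path is left without a verdict here. The forecast that the path would run in one stage holds: along the path the bonds change in one stage.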